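A: Here is the step as drawn: `O=[C:5]=[CH:6]/[CH:4]=[C:2](/Cc1ccccc1)[CH:7]=[CH2:1]>>O=[C:5]1[CH2:1][CH:7]=[C:2](Cc2ccccc2)[CH:4]=[CH:6]1`. Take the two ends of the chain. C5 is the ketene carbon, double-bonded to the oxygen and to C6. C1 is the methylene end of the vinyl group, and that vinyl group sits on C2 through C7. C2 also carries the benzyl group and is joined to C4.

B: Which bonds have to change?

A: C5-C1 is the one new bond, so the product holds a six-membered ring. C6-C4 rises to a double bond, and so does C2-C7. C5-C6, C4-C2 and C7-C1 each drop to a single bond.

A: The step drawn here, read from left to right, is a six-electron ring closure of a dienylketene to a cyclohexa-2,4-dienone.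

B: How high is the barrier, and how far does its value depend on the kind of energy quoted?

A: Start with the convention: the level is ωB97M-V/def2-TZVP//B3LYP-D3(BJ)/def2-SVP in the gas phase and the energies are given in electronic energy, unless something else is named; a barrier is counted from the minimum at the reactant end of the path. The saddle point stands at a barrier of 10.9 kcal/mol in electronic energy above the minimum at the reactant end of the path at ωB97M-V/def2-TZVP//B3LYP-D3(BJ)/def2-SVP in the gas phase.

B: What happens once zero-point energy is included?

A: The calculation then has a barrier of 10.9 kcal/mol in electronic energy with zero-point energy above the minimum at the reactant end of the path at ωB97M-V/def2-TZVP//B3LYP-D3(BJ)/def2-SVP in the gas phase.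

B: What is the enthalpy of activation, exactly?

A: The enthalpy of activation is the enthalpy of the saddle point minus the enthalpy of the starting minimum. For this ring closure, the computed value is a barrier of 10.1 kcal/mol in enthalpy above the minimum at the reactant end of the path at ωB97M-V/def2-TZVP//B3LYP-D3(BJ)/def2-SVP in the gas phase.

B: And free energy?

A: The harmonic treatment yields a barrier of 11.9 kcal/mol in free energy (harmonic, 1 atm) above the minimum at the reactant end of the path at ωB97M-V/def2-TZVP//B3LYP-D3(BJ)/def2-SVP in the gas phase.

B: Where does the treatment of the low modes put it?

A: Grimme's treatment yields a barrier of 11.8 kcal/mol in free energy (low modes after Grimme, 1 atm) above the minimum at the reactant end of the path at ωB97M-V/def2-TZVP//B3LYP-D3(BJ)/def2-SVP in the gas phase.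

B: What about the standard state?

A: With harmonic modes, the molar standard state comes with a barrier of 11.9 kcal/mol in free energy (harmonic, 1 M) above the minimum at the reactant end of the path at ωB97M-V/def2-TZVP//B3LYP-D3(BJ)/def2-SVP in the gas phase. With Grimme's low modes, the same standard state comes with a barrier of 11.8 kcal/mol in free energy (low modes after Grimme, 1 M) above the minimum at the reactant end of the path at ωB97M-V/def2-TZVP//B3LYP-D3(BJ)/def2-SVP in the gas phase.

B: Where does the step lead?

A: The ring closure has a reaction energy in electronic energy between the minima at the two ends of the path at B3LYP-D3(BJ)/def2-SVP in the gas phase that comes to -30.0 kcal/mol. It also has a reaction energy in electronic energy between the minima at the two ends of the path at ωB97M-V/def2-TZVP//B3LYP-D3(BJ)/def2-SVP in the gas phase that comes to -30.2 kcal/mol.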